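Read from the drawing, `CC(=O)[N-:5]/[N+:6](C)=[N:4]/C.CC[C:8]#[C:7]C>>CC[C:8]1=[C:7](C)[N:4](C)[N:6](C)[N:5]1C(C)=O` has an acetyl group on N5, methyl groups on N4 and N6, a methyl group on C7 and an ethyl group on C8. As drawn, from left to right, this step is a 1,3-dipolar cycloaddition of an azimine to an alkyne. The azimine `C/[N:4]=[N+:6](\C)[N-:5]C(C)=O` is an open chain of three nitrogen atoms, with N6 in the middle and N4 and N5 at its ends. N6 bears the formal positive charge and N5 the formal negative charge, and N4-N6 is drawn as a double bond, N6-N5 as a single one. The alkyne `C[C:7]#[C:8]CC` has two different ends, and its one multiple bond is the triple bond C7-C8. Two bonds form, N4-C7 and N5-C8, each joining an end of the nitrogen chain to a carbon of the triple bond. In the product `CC[C:8]1=[C:7](C)[N:4](C)[N:6](C)[N:5]1C(C)=O`, N4-N6 drops to a single bond and C7-C8 is drawn as a double bond. That product has a five-membered ring of N4, N6, N5, C8 and C7 and carries no formal charges. The zero of every barrier is the separated molecules; the geometries are those optimised in the gas phase, and a solvent model enters by single-point energies on them; one level serves throughout, B3LYP-D3(BJ)/def2-SVP, and the energies are electronic. The barrier of this step is 6.5 kcal/mol in the gas phase, 8.8 kcal/mol in a conductor-like polarizable continuum model of toluene; the shift with the change of medium is +2.3 kcal/mol. In the class as counted, 406 steps, the median of the shifts is +2.0 kcal/mol, and +0.8 kcal/mol to +3.3 kcal/mol is the span of eight in ten; this step, itself counted, lies within that span. Should a further step of the class come up, the barrier in the conductor-like model of toluene is estimated as the one in the gas phase plus 2.0 kcal/mol, in most cases within 1.3 kcal/mol (so far does the span reach from its median); the margin takes up the spread of the shift: how near a continuum model comes to a real solvent is another matter; the margin of this class is larger than half of its median shift (1.3 kcal/mol against 2.0 kcal/mol): in eight of ten counted steps the barrier shifts the same way, by +0.8 kcal/mol at one end and +3.3 kcal/mol at the other. Carried out on this step, the rule gives 6.5 kcal/mol plus 2.0 kcal/mol, that is 8.5 kcal/mol; in the conductor-like model of toluene the calculation finds 8.8 kcal/mol, so that 0.3 kcal/mol lies between the two, inside the margin; without the 2.0 kcal/mol of the rule the gap is 2.3 kcal/mol.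

How often such an estimate holds was counted on some computed cases of the class; for further cases it may hold less often.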